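`C[C@@H:5](c1ncco1)[OH:7].CC/[CH:8]=[N:9]/C`

Student: What does changing the ring on C5 from oxazol-2-yl to 3-furyl do to this hydrogen transfer?

Tutor: Let us begin with the drawing, `C[C@@H:5](c1ncco1)[OH:7].CC/[CH:8]=[N:9]/C>>C[C:5](c1ncco1)=[O:7].CC[CH2:8][NH:9]C`. C5 carries a methyl group, the hydroxyl group O7-H7, the hydrogen H5 and the ring. The ring is bonded directly to C5, an atom where a bond breaks. In the oxazol-2-yl member, the ring atom bonded to C5 stands between the ring oxygen and the ring nitrogen. The 3-furyl member, `C[C@@H:5]([OH:7])c1ccoc1`, has a ring atom there with two ring carbons as neighbours. The partner `CC/[CH:8]=[N:9]/C` is the same in both members. H5-C5 breaks and H5-C8 forms. O7-H7 breaks and H7-N9 forms.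

The forecaster reasoned that C5 would develop partial positive charge on the way to the ketone. It argued that the 3-furyl ring would feed density toward that charge. It expected the oxazol-2-yl ring to pull density away from C5. The forecaster concluded that the 3-furyl member would have the lower barrier, and it guessed a definite size for the gap.

The setting, unless another is named: electronic energy, ωB97M-V/def2-TZVP//B3LYP-D3(BJ)/def2-SVP, the gas phase, with a barrier measured from the separated molecules. The blind forecast that the 3-furyl member would have the lower barrier holds: the barrier in electronic energy above the separated molecules at ωB97M-V/def2-TZVP//B3LYP-D3(BJ)/def2-SVP in the gas phase for the 3-furyl member, 27.7 kcal/mol, is lower than that for the oxazol-2-yl member, 29.9 kcal/mol. On the size of the gap, the blind forecast of 2.5 kcal/mol for the gap by which the 3-furyl member would lie below the other, both barriers taken in electronic energy above the separated molecules at ωB97M-V/def2-TZVP//B3LYP-D3(BJ)/def2-SVP in the gas phase, came out 0.3 kcal/mol too large, which counts as a hit. In the calculation, the barrier in electronic energy above the separated molecules at ωB97M-V/def2-TZVP//B3LYP-D3(BJ)/def2-SVP in the gas phase of the oxazol-2-yl member lies 2.2 kcal/mol above that of the 3-furyl member.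

Now the transition states, one bond at a time. By bond order is meant the Wiberg bond order in the IAO basis, at B3LYP-D3(BJ)/def2-SVP. Begin with H5, the hydrogen on the carbon that bears the ring. The two members are about the same in the mean share of their change in bond order that the four forming and breaking bonds have made, the share of its change in bond order that H5-C8 has made and the share of its change in bond order that H5-C5 has made, all at the transition state. For H5 alone, H5-C5 and H5-C8 are about equally far along at the transition state of the oxazol-2-yl member, and H5-C5 and H5-C8 are about equally far along at the transition state of the 3-furyl member.

Then comes H7, bonded to O7 in the alcohol. The share of its change in bond order that O7-H7 has made at the transition state of the oxazol-2-yl member, 70%, is larger than that at the transition state of the 3-furyl member, 60%. At the nitrogen end, the share of its change in bond order that H7-N9 has made at the transition state of the oxazol-2-yl member, 69%, is larger than that at the transition state of the 3-furyl member, 59%. Within each member, O7-H7 and H7-N9 are about equally far along at the transition state of the oxazol-2-yl member, and O7-H7 and H7-N9 are about equally far along at the transition state of the 3-furyl member. Set H7 beside H5: H7-N9 is further along than H5-C8 at the transition state of the oxazol-2-yl member, and at the transition state of the 3-furyl member, H7-N9 is further along than H5-C8.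

How evenly do the bonds change? The synchronicity at the transition state of the oxazol-2-yl member, 0.78, is smaller than that at the transition state of the 3-furyl member, 0.84. Where on the path does the saddle point sit? The transition state is central in both members. And where does the step end? The reaction energy in electronic energy between the separate, relaxed molecules of the two sides at ωB97M-V/def2-TZVP//B3LYP-D3(BJ)/def2-SVP in the gas phase for the oxazol-2-yl member, -4.1 kcal/mol, is higher than that for the 3-furyl member, -9.5 kcal/mol.

Does the share of H7-N9 go along with the barrier here?

In this pair the lower barrier in electronic energy above the separated molecules at ωB97M-V/def2-TZVP//B3LYP-D3(BJ)/def2-SVP in the gas phase goes with the smaller share of its change in bond order that H7-N9 has made at the transition state.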